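`[CH2:6]=[O+:8][O-:2].CO[C:4](C)=[CH2:1]>>CO[C:4]1(C)[CH2:6][O:8][O:2][CH2:1]1`

`[CH2:6]=[O+:8][O-:2].C[C:4](c1ccccc1)=[CH2:1]>>C[C:4]1(c2ccccc2)[CH2:6][O:8][O:2][CH2:1]1`

The two reactions shown share their class: either one, taken from left to right as drawn, is a 1,3-dipolar cycloaddition of a carbonyl oxide to an alkene.

The single change between the two drawings lies at C4: the methoxy member carries a methoxy group there, bonded through its oxygen, and the phenyl member carries a phenyl group, bonded through a ring carbon. C4 is an atom whose bonds change, so the varied group sits directly on such an atom, on the left-hand side and on the right-hand side of each reaction. The left-hand side of each reaction shows two separate molecules. One is the carbonyl oxide, common to both members: a chain of C6, O8 and O2, with a double bond C6-O8, a positive formal charge on O8 and a negative formal charge on O2. The other is the alkene, with a double bond C4-C1, where C1 is a methylene end. The right-hand side shows one molecule, a five-membered ring. That ring runs through C4, C6, O8, O2 and C1, and it carries no formal charges. In both members, C6-C4 and O2-C1 are new bonds. C6-O8 drops to a single bond, and C4-C1 drops to a single bond.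

A difference of 1.0 kcal/mol or less is too close to call; above that, the lower reaction energy is the more negative or less positive one; only the medium changes; the reaction energies stay electronic and at B3LYP-D3(BJ)/def2-SVP; either member's reaction energy is a difference between the separate, relaxed molecules of the two sides: right-hand side less left-hand side; in the solvent model no structure is relaxed again: reactants and products stand as optimised in the gas phase.

Taken in the gas phase, the reaction energy is -59.3 kcal/mol in the methoxy member's case and -63.3 kcal/mol in the phenyl member's; the phenyl member's reaction energy is the lower of the two, by 4.0 kcal/mol.

For the reaction energy in a conductor-like polarizable continuum model of acetonitrile the calculation returns -55.1 kcal/mol for the methoxy member and -58.5 kcal/mol for the phenyl member, so that the phenyl member lies 3.4 kcal/mol lower.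

The phenyl member's reaction energy less the methoxy member's equals the energy of an exchange on paper, in which the phenyl member's reaction runs forwards and the methoxy member's backwards.

From the gas phase to the conductor-like model of acetonitrile, +4.2 kcal/mol is the shift of the methoxy member's reaction energy and +4.8 kcal/mol that of the phenyl member's; that takes the difference from -4.0 kcal/mol to -3.4 kcal/mol: a change of 0.6 kcal/mol.

The count for this class covers 196 pairs built from 175 reactions: the median sizes are 4.6 kcal/mol for the shift of a reaction energy and 0.6 kcal/mol for the change of a difference; in eight pairs out of ten the change stays at 1.1 kcal/mol or less; ranking is possible in the gas phase for 136 pairs: in the conductor-like model of acetonitrile the ranking comes out the same in 127, opposite in none, too close to call in 9; the pairs counted for the class include this pair.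

Looking ahead to the next pair of this class, take the difference in the conductor-like model of acetonitrile to be its value in the gas phase: within 1.1 kcal/mol of that value eight times out of ten; the ranking is kept in 127 of 136 ranked pairs; single reaction energies are shifted at least twice as much, 4.6 kcal/mol against 0.6 kcal/mol in the median; the 1.1 kcal/mol reflects how the differences scatter, not how accurate the continuum model is.

This pair: a change of 0.6 kcal/mol in the difference, within the 1.1 kcal/mol that covers eight pairs in ten; the ranking is the same both times: the phenyl member lies lower in the gas phase and in the conductor-like model of acetonitrile.

How often such an estimate holds was counted on some computed cases of the class; for further cases it may hold less often.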